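Question: for the rearrangement `C[C:2](=[CH2:3])[O:4][CH2:8]/[CH:5]=[CH:9]/C>>C[C:2]([CH2:3][C@@H:9](C)[CH:5]=[CH2:8])=[O:4]`, what does "the barrier" amount to, and how does the figure depend on the way it is quoted?

Read the structures as drawn. In `C[C:2](=[CH2:3])[O:4][CH2:8]/[CH:5]=[CH:9]/C` the carbon C2 carries a methyl group, the methylene C3 and the oxygen O4. O4 is joined to the methylene C8, which sits next to C5, and C9 bears the other methyl group. C3-C9 forms and O4-C8 breaks. C2-O4 rises to a double bond, as does C8-C5. C3-C2 drops to a single bond, and so does C5-C9. The product `C=C[C@H](C)CC(C)=O` is a methyl ketone with a vinyl end. The reacting atoms form a ring of six atoms at the transition state, a chair.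

The forecaster reasoned that the methyl group on C2 would steady the growing carbonyl character and ease the climb. It reasoned that the methyl group on C9 would hamper the new bond somewhat. The two effects were expected to cancel, which should leave an ordinary barrier for a rearrangement of this type. For the reaction energy, the forecaster argued that the new carbonyl group would outweigh the enol ether it replaces, so that energy should be released. A ketone was expected to release more than an aldehyde.

Now the convention: what follows is electronic energy at ωB97M-V/def2-TZVP on geometries from B3LYP-D3(BJ)/def2-SVP in the gas phase wherever nothing else is named, with each barrier counted from the reactant at its lowest located minimum. The calculation finds a barrier in electronic energy above the reactant at its lowest located minimum at ωB97M-V/def2-TZVP//B3LYP-D3(BJ)/def2-SVP in the gas phase that comes to 32.5 kcal/mol. Concerning this climb, the blind forecast of 28.0 kcal/mol for the barrier in electronic energy above the reactant at its lowest located minimum at ωB97M-V/def2-TZVP//B3LYP-D3(BJ)/def2-SVP in the gas phase lies 4.5 kcal/mol under the calculated value. The blind forecast of -20.0 kcal/mol for the reaction energy in electronic energy between the separate, relaxed molecules of the two sides at ωB97M-V/def2-TZVP//B3LYP-D3(BJ)/def2-SVP in the gas phase lies 1.8 kcal/mol under the calculated value and counts as a hit.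

Next, the kind of energy. Going from electronic energy to electronic energy with zero-point energy at B3LYP-D3(BJ)/def2-SVP in the gas phase lowers the barrier, counted from the reactant at its lowest located minimum, by 1.3 kcal/mol. Going from electronic energy to enthalpy at B3LYP-D3(BJ)/def2-SVP in the gas phase lowers the barrier, counted from the reactant at its lowest located minimum, by 1.7 kcal/mol. For the free energy, going from electronic energy to free energy (harmonic, 1 atm) at B3LYP-D3(BJ)/def2-SVP in the gas phase moves the barrier, counted from the reactant at its lowest located minimum, by 0.2 kcal/mol, which counts as about the same. With the other treatment of the low modes, going from electronic energy to free energy (low modes after Grimme, 1 atm) at B3LYP-D3(BJ)/def2-SVP in the gas phase moves the barrier, counted from the reactant at its lowest located minimum, by 0.5 kcal/mol, which counts as about the same. The standard state of a free energy for dissolved species is a fixed reference concentration of one mole per litre for each species, in place of a reference pressure. On that state the saddle point has a barrier in free energy (harmonic, 1 M) above the reactant at its lowest located minimum at ωB97M-V/def2-TZVP//B3LYP-D3(BJ)/def2-SVP in the gas phase that comes to 32.3 kcal/mol.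

Then the level of theory: with the saddle point and the minima on both sides kept as optimised at B3LYP-D3(BJ)/def2-SVP, the barrier in electronic energy above the reactant at its lowest located minimum in the gas phase comes to 27.7 kcal/mol at B3LYP-D3(BJ)/def2-SVP, 25.7 kcal/mol at B3LYP-D3(BJ)/6-31G(d), 32.2 kcal/mol at M06-2X/6-311+G(d,p), 33.5 kcal/mol at M06-2X/def2-TZVP and 32.5 kcal/mol at ωB97M-V/def2-TZVP. Against the geometry's own level, in electronic energy in the gas phase, the change from B3LYP-D3(BJ)/def2-SVP to B3LYP-D3(BJ)/6-31G(d)//B3LYP-D3(BJ)/def2-SVP lowers the barrier, counted from the reactant at its lowest located minimum, by 2.0 kcal/mol. By contrast, in electronic energy in the gas phase, the change from B3LYP-D3(BJ)/def2-SVP to M06-2X/def2-TZVP//B3LYP-D3(BJ)/def2-SVP raises the barrier, counted from the reactant at its lowest located minimum, by 5.8 kcal/mol.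

The medium comes at the end. Going from the gas phase to the SMD (solvation model based on density) continuum model of acetonitrile at B3LYP-D3(BJ)/def2-SVP, in electronic energy, lowers the barrier, counted from the reactant at its lowest located minimum, by 1.4 kcal/mol. Going from the gas phase to the SMD (solvation model based on density) continuum model of toluene at B3LYP-D3(BJ)/def2-SVP, in electronic energy, moves the barrier, counted from the reactant at its lowest located minimum, by 0.6 kcal/mol, which counts as about the same.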